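`C/[C:7](N)=[N:4]/N[C:2](=O)[OH:3]`

Four atoms carry the whole change: C2, O3, C7 and N4, which at the saddle point form a ring of four atoms. In the reactant `C/[C:7](N)=[N:4]/N[C:2](=O)[OH:3]` the hydroxyl oxygen O3 is bonded to the carbonyl carbon C2, and C7 is doubly bonded to N4. Between N4 and C2 stands one further nitrogen.

What has to happen to reach `C[C@:7](N)([N:4]1N[C:2]1=O)[OH:3]`? C2-O3 breaks, so the hydroxyl group leaves the carbonyl carbon. C7-O3 forms, which places that hydroxyl group on the carbon bearing the methyl and amino groups. C2-N4 forms, and with the nitrogen between them this closes a three-membered ring in the product. C7-N4 drops to a single bond.

How high is the saddle point above the reactant minimum, and how much does the answer depend on the level that is asked? A convention comes before any energy: what follows is electronic energy at B3LYP-D3(BJ)/def2-SVP in the gas phase wherever nothing else is named, with each barrier counted from the minimum at the reactant end of the path. The saddle point and the minima on both sides of it were optimised there, and the calculation gives an 84.8 kcal/mol barrier in electronic energy above the minimum at the reactant end of the path at B3LYP-D3(BJ)/def2-SVP in the gas phase. For the step as a whole it gives a reaction energy of 51.4 kcal/mol in electronic energy between the minima at the two ends of the path at B3LYP-D3(BJ)/def2-SVP in the gas phase.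

What does the same basis set give when the level's name is changed by one term only? The calculation then gives an 86.5 kcal/mol barrier in electronic energy above the minimum at the reactant end of the path at B3LYP/def2-SVP//B3LYP-D3(BJ)/def2-SVP in the gas phase. As for the shift, set against B3LYP-D3(BJ)/def2-SVP, B3LYP/def2-SVP//B3LYP-D3(BJ)/def2-SVP raises the barrier, counted from the minimum at the reactant end of the path, by 1.8 kcal/mol, both in electronic energy in the gas phase.

Next in line are the two levels with the other basis set. What does the first of them say? Its single points give an 85.4 kcal/mol barrier in electronic energy above the minimum at the reactant end of the path at M06-2X/def2-TZVP//B3LYP-D3(BJ)/def2-SVP in the gas phase. In the comparison, set against B3LYP-D3(BJ)/def2-SVP, M06-2X/def2-TZVP//B3LYP-D3(BJ)/def2-SVP moves the barrier, counted from the minimum at the reactant end of the path, by 0.7 kcal/mol, which counts as about the same, both in electronic energy in the gas phase. The product end comes with a reaction energy of 47.0 kcal/mol in electronic energy between the minima at the two ends of the path at M06-2X/def2-TZVP//B3LYP-D3(BJ)/def2-SVP in the gas phase.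

And the remaining level? Here the calculation gives an 82.2 kcal/mol barrier in electronic energy above the minimum at the reactant end of the path at ωB97M-V/def2-TZVP//B3LYP-D3(BJ)/def2-SVP in the gas phase. The two ends of the path are separated by a reaction energy of 46.5 kcal/mol in electronic energy between the minima at the two ends of the path at ωB97M-V/def2-TZVP//B3LYP-D3(BJ)/def2-SVP in the gas phase. As for the barrier's shift, set against B3LYP-D3(BJ)/def2-SVP, ωB97M-V/def2-TZVP//B3LYP-D3(BJ)/def2-SVP lowers the barrier, counted from the minimum at the reactant end of the path, by 2.5 kcal/mol, both in electronic energy in the gas phase.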